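What could the forecaster see? It saw the structures, the bonds that change, the level and the medium. It saw no number of the calculation. I begin from the same drawing.

`[C@H]12[C@H]3C[C@H]4[C@@H]2C[C@@H]2[C@H]4[C@@H]([NH2+:2][C@@:3]([O-:6])(OC(C)(C)C)Oc4ccccc4)[C@H]3[C@H]12.[c:4]1(cccc[nH:11]1)=[O:1]>>[OH:6][C@:3]([NH:2][C@H]1[C@H]2[C@@H]3[C@H]4[C@@H]5[C@@H]([C@H]1[C@H]3C5)C[C@@H]24)(OC(C)(C)C)Oc1ccccc1.[OH:1][c:4]1cccc[n:11]1`

The change drawn is a proton relay by way of 2-pyridone which converts a zwitterionic tetrahedral adduct into the neutral form.

I read the left side. C3 carries four groups: a tert-butoxy oxygen, a phenoxy oxygen, N2 and O6. N2 also bears a polycyclic cage. N2 has a formal plus charge and O6 a formal minus charge. The pyridone holds H11 on its ring nitrogen N11, and O1 sits on C4. I read the right side. O6 bears the former H11, O1 bears the former H2, and both formal charges are gone. Two bonds form, O6-H11 and H2-O1. Two break, N2-H2 and N11-H11. I commit to that reading and move on.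

Now I retell the forecast. The forecaster reasoned that opposite charges with one carbon between them would be poorly supported. It judged O6 a very strong base and N2 a strong acid. It argued that neutralising them should release far more energy than the pyridone would spend on its change of form. The forecaster pictured the reactants as nearly arranged for the transfer, with little motion of heavy atoms needed. It expected one concerted, uneven transfer. The forecaster judged O6 the strongest base present and expected H11 to sit mostly on O6 at the transition state. The O6-H11 bond should be only slightly longer than a normal hydroxyl bond. O1 should then become more basic and pull on H2. H2 should stay closer to N2 than to O1, with a short contact to O1. The forecaster thought zero-point and thermal corrections should reduce the electronic barrier further, since proton stretching modes would be lost at the transition state.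

I leave the forecast and take the calculation.

The source of both geometries and energies is a neural network potential, OrbMol v2.

The zero is the reactant-side minimum, in gas-phase free energy (low modes treated after Grimme, 298 K, 1 atm), save where noted; in that minimum the molecules lie together as one complex.

I want the energy balance of the step. The computation shows a -1.5 kcal/mol reaction energy, from one end of the path to the other, the products lying together as one complex. At this level, and from complex to complex, the step releases less energy than the forecaster expected.

Now the height. The step needs a barrier of 2.4 kcal/mol. The blind guess of 2.5 kcal/mol for the barrier turned out 0.1 kcal/mol too high. A single initial conformer stands behind the barrier.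

Next, geometry. I begin with the two bonds that break. The reactants show N2-H2 measuring 1.05 Å at the reactant end of the path and N11-H11 measuring 1.05 Å in the path's first minimum. N11-H11 at the saddle, 1.36 Å, is longer than N2-H2, 1.13 Å.

How far has each bond changed? GFN2-xTB supplied the bond orders, of Wiberg's kind. For the two breaking bonds, the saddle point has a bond order of 0.65 for N2-H2 in the transition state and a bond order of 0.35 for N11-H11. The carbon-oxygen bonds come next, with a bond order of 1.12 for C3-O6 and a bond order of 1.37 for O1-C4.

Two bonds remain, the ones that form. I take O6-H11. Its transition state carries a bond order of 0.52 for O6-H11. The product has O6-H11 of length 0.99 Å at the path's product end. The optimised saddle point has an O6-H11 distance of 1.15 Å at the saddle. The guess of 1.12 Å for O6-H11 was 0.03 Å too short.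

Last comes the bond to O1. Its transition state carries a bond order of 0.23 for H2-O1. The product has H2-O1 of length 1.00 Å at the path's end. The computed saddle point has an H2-O1 separation of 1.44 Å in the transition state. The forecast of 1.40 Å for H2-O1 was 0.04 Å too short. The potential mimics ωB97M-V/def2-TZVPD. A fit to DFT on like steps lowered the energy of the saddle point by three tenths of a kcal/mol.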